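Student: If I take one saddle point and recompute its energy at other levels, how high is the barrier each time?

Tutor: Start with the bonds, read from `OC(C[N:8]=[O:1])[C:9](O)([OH:6])[CH3:3]>>OC(C[N:8]([OH:1])[CH3:3])[C:9](O)=[O:6]`. The reactant `[CH3:3][C:9](O)([OH:6])C(O)C[N:8]=[O:1]` carries a methyl group, C3, on the carbon C9, which also holds two hydroxyl groups; one of them is O6 with its hydrogen H6. At the other end of the chain stands the nitroso group, N8 doubly bonded to O1. In the product `[CH3:3][N:8]([OH:1])CC(O)[C:9](=[O:6])O` the methyl group stands on nitrogen. C3-C9 breaks and C3-N8 forms. The hydrogen changes its place as well: O6-H6 breaks and O1-H6 forms. C9-O6 rises to a double bond, giving the carboxylic acid group, and N8-O1 drops to a single bond. At the saddle point the reacting atoms C3, N8, O1, H6, O6 and C9 form a ring of six atoms.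

Two bonds break and two form in the same step, one of them a bond between two carbon atoms. How high is the climb to such a saddle point? And what does each level make of it? One convention comes before any energy: barriers are counted from the minimum at the reactant end of the path; unless something else is named they are given in electronic energy, in the gas phase, at B3LYP-D3(BJ)/def2-SVP. The saddle point and the minima on both sides were optimised at B3LYP-D3(BJ)/def2-SVP, and every other level is a single point on those structures.

For the geometry's own level the calculation finds a barrier in electronic energy above the minimum at the reactant end of the path at B3LYP-D3(BJ)/def2-SVP in the gas phase that comes to 55.8 kcal/mol. The step ends with a reaction energy of -21.2 kcal/mol in electronic energy between the minima at the two ends of the path at B3LYP-D3(BJ)/def2-SVP in the gas phase.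

Now the next name. Here the same step has a barrier in electronic energy above the minimum at the reactant end of the path at M06-2X/def2-TZVP//B3LYP-D3(BJ)/def2-SVP in the gas phase that comes to 67.8 kcal/mol. As for the shift, set against B3LYP-D3(BJ)/def2-SVP, M06-2X/def2-TZVP//B3LYP-D3(BJ)/def2-SVP raises the barrier, counted from the minimum at the reactant end of the path, by 12.0 kcal/mol, both in electronic energy in the gas phase. Between the two ends this level puts a reaction energy of -17.6 kcal/mol in electronic energy between the minima at the two ends of the path at M06-2X/def2-TZVP//B3LYP-D3(BJ)/def2-SVP in the gas phase.

The remaining name comes next. Its single points yield a barrier in electronic energy above the minimum at the reactant end of the path at ωB97M-V/def2-TZVP//B3LYP-D3(BJ)/def2-SVP in the gas phase that comes to 67.2 kcal/mol, and beside it stands a reaction energy of -16.9 kcal/mol in electronic energy between the minima at the two ends of the path at ωB97M-V/def2-TZVP//B3LYP-D3(BJ)/def2-SVP in the gas phase. Set against B3LYP-D3(BJ)/def2-SVP, ωB97M-V/def2-TZVP//B3LYP-D3(BJ)/def2-SVP raises the barrier, counted from the minimum at the reactant end of the path, by 11.4 kcal/mol, both in electronic energy in the gas phase.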